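In `C=[CH:4]C.N[N:1](O)[CH:3]=O>>C=[C:4](C)[CH:3]=O.N[NH:1]O`, what has to happen to the atoms, and what does the barrier come to in two kinds of calculation?

Let us start with the bonds to be made and broken: C4-C3 forms and H4-N1 forms, while C4-H4 breaks and N1-C3 breaks. What changes in this step is this: a carbon-carbon bond forms, a hydrogen-nitrogen bond forms, a carbon-hydrogen bond breaks and a carbon-nitrogen bond breaks; the class of this step holds steps that start from two molecules, taken from a public data set and computed anew, that share one pattern of such changes with it. The class takes in which changing bonds share an atom and leaves out all else in a structure; in size the members go up to 10 non-hydrogen atoms.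

Now look at the two molecules. One partner is propene, a chain of three carbons with a double bond between a methylene end and C4. C4 is the middle carbon of that chain, and it bears a methyl group and H4. H4 is therefore a hydrogen on a doubly bonded carbon. The other partner is a formamide with two extra groups on its nitrogen: N1 bears an amino group and a hydroxyl group beside the formyl carbon C3. C3 carries its own hydrogen and a double bond to oxygen. Both molecules are drawn with no formal charges. At the saddle point the reacting atoms C4, H4, N1 and C3 form a ring of four atoms. What is new in `C=[C:4](C)[CH:3]=O` is a formyl group on C4, which gives an unsaturated aldehyde. What is new in `N[NH:1]O` is the former H4 on N1, in a chain of two nitrogens and an oxygen.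

Barriers from the separated molecules, in electronic energy, in the gas phase, on geometries optimised at B3LYP-D3(BJ)/def2-SVP. 65.2 kcal/mol at B3LYP/def2-SVP, 59.6 kcal/mol at B3LYP-D3(BJ)/def2-SVP: this step's barrier moves by -5.6 kcal/mol between the two. Among the 130 steps of its class computed alike the median move is -6.1 kcal/mol; between -7.7 kcal/mol and -4.8 kcal/mol lie eight of ten: this step lies inside that span. For a next step of this class computed alike, add the class's median to its barrier at B3LYP/def2-SVP and allow 1.6 kcal/mol either way for the barrier at B3LYP-D3(BJ)/def2-SVP: the sum lay that near in eight of ten or more of the steps counted. Taken as it is, this step's barrier at B3LYP/def2-SVP misses the one at B3LYP-D3(BJ)/def2-SVP by 5.6 kcal/mol; with the median added the sum reads 59.1 kcal/mol and misses by 0.5 kcal/mol: within the allowance. The 130 steps counted include this step.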